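Question: in `C=[C:7](N[C:2](N)=[C:5](C)C)[NH2:3]>>C=[C:7]1N[C:2]1(N)[C:5](C)(C)[NH2:3]`, which has come furthest at the transition state, the new bond from the migrating amino nitrogen to the dimethyl-bearing alkene carbon, the new carbon-carbon bond of the ring, or the old bond from that nitrogen to its vinyl carbon?

Answer. The reactant `C=[C:7](N[C:2](N)=[C:5](C)C)[NH2:3]` is an open chain: two amino-bearing alkene units joined through a secondary amine nitrogen. The product `C=[C:7]1N[C:2]1(N)[C:5](C)(C)[NH2:3]` holds a three-membered ring of two carbons and that nitrogen, with an exocyclic methylene group. C2-C7 forms, C5-N3 forms, and C7-N3 breaks.

The Wiberg bond orders (IAO basis, at B3LYP-D3(BJ)/def2-SVP) of the bonds that change, each at the reactant end of the path, at the transition state and at the product end: C2-C7 0.00, 0.57, 0.97; C5-N3 0.01, 0.65, 1.01; C7-N3 1.13, 0.86, 0.00; C2-C5 1.65, 1.04, 0.93.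

Of the amino group's two bonds and the ring bond, among the bonds that form or break the one furthest along at the transition state is C5-N3, which forms, at 65% of its change in bond order; the one least far along is C7-N3, which breaks, at 24%.

Atom by atom, the IAO charge, at B3LYP-D3(BJ)/def2-SVP, in e at the reactant end of the path, the transition state, the product end: C7 0.23, 0.22, 0.09; N3 -0.50, -0.31, -0.54; C5 -0.10, 0.16, 0.15; C2 0.18, 0.03, 0.19.

N3 is the nitrogen of the migrating amino group, and C2 is the amino-bearing alkene carbon that becomes a ring carbon; N3 is more positive at the transition state than at either end of the path: by 0.19 e than at the reactant end, by 0.23 e than at the product end; C2 is more negative at the transition state than at either end of the path: by 0.15 e than at the reactant end, by 0.16 e than at the product end.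

C5 is the alkene carbon with two methyl groups, the atom that receives the amino group; on the way to the transition state C5 has become more positive by 0.26 e: the largest such shift among the labelled atoms.

Summed without regard to sign, the charge on the labelled atoms is smaller at the transition state than at either end of the path.

The Wiberg orders of an atom's own changing bonds, summed at the reactant end of the path, then at the transition state, then at the product end: N3 (C5-N3 and C7-N3): 1.14, 1.51, 1.01, with its highest value at the transition state; C2 (C2-C7 and C2-C5): 1.65, 1.61, 1.90, with a value at the transition state that is neither its lowest nor its highest by as much as 0.10; C5 (C5-N3 and C2-C5): 1.66, 1.69, 1.94, with a value at the transition state that is neither its lowest nor its highest by as much as 0.10.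

Of every 100 labelled nitrogen and oxygen atoms, in the steps computed for this set as this one was, that have two or more changing bonds and are more positive at the transition state than at either end of the path, the sum of these bonds' orders is highest at the transition state, by 0.10 or more against both ends, in 97, neither highest nor lowest by that much in 2, and lowest in 1; N3 is one of the 97 with the highest sum at the transition state.

For the passage of the amino group across the four-membered ring of reacting atoms, C7, N3, C5 and C2, the calculation gives a barrier in electronic energy above the minimum at the reactant end of the path at ωB97M-V/def2-TZVP//B3LYP-D3(BJ)/def2-SVP in the gas phase that comes to 85.8 kcal/mol.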